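Bonds to account for in `CC(=O)[C:8]1=[CH:1][C@H:3]2[CH:6]=[C:4](c3ccccc3)[C@@H:5]1[C:11](=O)[O:2]2>>O=[C:11]=[O:2].CC(=O)[c:8]1[cH:5][c:4](-c2ccccc2)[cH:6][cH:3][cH:1]1`: C5-C11 and C3-O2 break.

As drawn, from left to right, this step is a retro-Diels-Alder loss of carbon dioxide from the bicyclic adduct of a 2-pyrone and an alkyne.

The reactant holds a six-membered carbocycle, spanned by a lactone link. Its bridgeheads are C3 and C5, both stereocentres as drawn and each carrying one hydrogen. Three two-atom bridges join them: C8-C1 and C4-C6, each drawn as a double bond, and the link through O2 and C11. C3 is bonded to C1, C6 and O2, while C5 is bonded to C8, C4 and C11. The acetyl group sits on C8, directly next to C5, and the phenyl group sits on C4, on the other side of C5. C1 and C6 each carry a hydrogen. C11 is the lactone carbonyl carbon: it has its carbonyl oxygen, its single bond to O2, and its bond to C5.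

Neither product holds a bond between atoms that were unbonded in the reactant. The first product is carbon dioxide, made of C11, O2 and the former carbonyl oxygen, and O2-C11 rises to a double bond. The second product is a benzene ring built from the six carbons of the carbocycle. In that ring, C5-C4, C5-C8, C6-C3 and C3-C1 gain double-bond character, and the drawn double bonds C4-C6 and C8-C1 become ring bonds. The acetyl and phenyl groups now stand meta to each other on the ring, with C5 and its hydrogen between them.

By reaction energy is meant the difference between the separate, relaxed molecules of the two sides; only the level of the energy changes: the geometries are those of B3LYP-D3(BJ)/def2-SVP; the energies are electronic, in the gas phase. The reaction energy of this step is -50.7 kcal/mol at B3LYP/def2-SVP, -44.6 kcal/mol at B3LYP-D3(BJ)/def2-SVP: the reaction energy shifts by +6.1 kcal/mol. For this class (367 counted steps), the shift has its median at +5.7 kcal/mol; +5.4 kcal/mol to +6.4 kcal/mol holds eight of ten; this step is among those counted and lies inside that span. Given a further step of the class, the reaction energy at B3LYP-D3(BJ)/def2-SVP is estimated as the one at B3LYP/def2-SVP plus 5.7 kcal/mol, give or take 0.7 kcal/mol, as far as that span reaches from the median; such a margin covers the move from one level to the other and says nothing of the error left at the second. For this step the rule yields -50.7 kcal/mol plus 5.7 kcal/mol, that is -45.0 kcal/mol, against -44.6 kcal/mol at B3LYP-D3(BJ)/def2-SVP; 0.4 kcal/mol apart, inside the margin.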